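Two structures, one open and one closed: `C/[C:6]([N:8]=[N+:5]=[N-:4])=[N:7]\c1ccccc1F>>C[c:6]1[n:8][n:5][n:4][n:7]1-c1ccccc1F`.

The forecaster thought that the lone pair on the imine nitrogen N7 should reach the terminal azide nitrogen N4. It reasoned that the new bond would then close the ring, and that the chain would reorganise its pi electrons.

What does the drawing itself say? C6 carries the methyl group and the azide chain, and it is doubly bonded to N7, which bears the fluorophenyl group. N8, N5 and N4 make up the azide chain, with N4 at its free end. The drawn product carries a five-membered ring of one carbon and four nitrogens. N7-N4 forms, and no bond is marked as breaking.

The step drawn here, read from left to right, is an azide-tetrazole ring closure.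

What would the closure cost? The forecaster reasoned that the fluorophenyl group should draw electron density from N7 and blunt its attack. That effect was expected to push the barrier up slightly. The methyl group on C6 was expected to donate a little electron density toward the carbon-nitrogen double bond. The forecaster assumed that the nearly linear azide unit would have to bend. The forecaster inferred a figure for the barrier from these costs.

How far apart would the two nitrogens stand at the top of the path? The forecaster pictured them as far from their separation in the open reactant but still well outside the finished bond.

Where on the path would the transition state lie? The forecaster reasoned that a strongly exothermic closure should bring it before the midpoint. Bending the azide and reorganising the pi system should bring a fair amount of distortion with them. The forecaster concluded that the transition state would be central.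

Now the energies. Energies are given in electronic energy with zero-point energy at ωB97M-V/def2-TZVP//B3LYP-D3(BJ)/def2-SVP in the gas phase, unless something else is named, and a barrier is counted from the minimum at the reactant end of the path.

How far apart do the two ends of the path lie? The calculation finds a reaction energy of -15.0 kcal/mol in electronic energy with zero-point energy between the minima at the two ends of the path at ωB97M-V/def2-TZVP//B3LYP-D3(BJ)/def2-SVP in the gas phase.

How high is the climb between them? On the geometries optimised at B3LYP-D3(BJ)/def2-SVP, the saddle point's and those of the minima on both sides, the barrier in electronic energy with zero-point energy above the minimum at the reactant end of the path in the gas phase comes to 13.9 kcal/mol at B3LYP-D3(BJ)/def2-SVP, 12.5 kcal/mol at B3LYP/6-31G(d), 14.3 kcal/mol at B3LYP-D3(BJ)/def2-TZVP, 15.0 kcal/mol at ωB97X-D/6-311+G(d,p) and 14.7 kcal/mol at ωB97M-V/def2-TZVP. The blind forecast of 18.0 kcal/mol for the barrier in electronic energy with zero-point energy above the minimum at the reactant end of the path at ωB97M-V/def2-TZVP//B3LYP-D3(BJ)/def2-SVP in the gas phase lies 3.3 kcal/mol over the calculated value.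

What does a surrounding continuum do to that height? Going from the gas phase to the SMD (solvation model based on density) continuum model of acetonitrile at B3LYP-D3(BJ)/def2-SVP, in electronic energy, lowers the barrier, counted from the reactant at its lowest located minimum, by 1.1 kcal/mol. Going from the gas phase to a conductor-like polarizable continuum model of acetonitrile at B3LYP-D3(BJ)/def2-SVP, in electronic energy, moves the barrier, counted from the reactant at its lowest located minimum, by 0.5 kcal/mol, which counts as about the same. Going from the gas phase to the SMD (solvation model based on density) continuum model of toluene at B3LYP-D3(BJ)/def2-SVP, in electronic energy, moves the barrier, counted from the reactant at its lowest located minimum, by 0.9 kcal/mol, which counts as about the same. Going from the gas phase to a conductor-like polarizable continuum model of toluene at B3LYP-D3(BJ)/def2-SVP, in electronic energy, moves the barrier, counted from the reactant at its lowest located minimum, by 0.2 kcal/mol, which counts as about the same.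

How far apart do N7 and N4 stand along the path? The optimised structures place N7-N4 measuring 1.36 Å at the product end of the path. Against that stands N7-N4 measuring 2.16 Å at the transition state. The forecast of 2.05 Å for N7-N4 is 0.11 Å shorter than the calculated value and counts as a hit.

What do the two joining atoms carry? The bond orders are of Wiberg's kind, in the IAO basis and the charges are IAO charges, at B3LYP-D3(BJ)/def2-SVP. For the imine nitrogen, the calculation places -0.32 e on N7 at the reactant end of the path and -0.25 e on N7 at the transition state. For the terminal azide nitrogen, there are -0.11 e on N4 at the reactant end of the path and -0.06 e on N4 at the transition state.

How far have the bonds come at the top of the climb? Along the path the bonds change in one stage. For the new bond the calculation has a bond order of 0.33 for N7-N4 at the transition state, and N7-N4 stands at 25% of its change in bond order. The remaining three bonds in play come with a bond order of 1.16 for C6-N8, a bond order of 1.66 for N7-C6 and a bond order of 2.21 for N5-N4. The blind forecast that the transition state would be central does not hold: this is an early transition state.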